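Question: what number is "the barrier" of the step `C[Si](C)(C)[CH:3]=[N+:4]=[N-:7].C/[CH:2]=[CH:8]\C=O>>C[Si](C)(C)[C@@H:3]1[N:4]=[N:7][C@H:8](C=O)[C@@H:2]1C`, given that one saddle point can be quoted in several ways?

Answer: C3-C2 and N7-C8 have to be made as new bonds. C3-N4 drops to a single bond, and C2-C8 drops to a single bond. As drawn, no bond breaks outright. C3, N4, N7, C8 and C2 end up in a five-membered ring, with the trimethylsilyl group on C3, the methyl group on C2 and the aldehyde group on C8. As drawn, from left to right, this step is a 1,3-dipolar cycloaddition of a diazo compound to an alkene. At the transition state the reacting atoms form a ring of five atoms. The shape there is s-cis: the non-reacting carbonyl group on C8 has its oxygen on the same side of its bond to C8 as the double bond C2-C8.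

Four things stay open. How high does the saddle point stand? From which starting point is that height counted? What happens to it when the energy is evaluated anew on the same structures? And what does the surrounding medium do to it?

Unless the sentence names something else, read every energy as electronic energy at ωB97M-V/def2-TZVP on geometries from B3LYP-D3(BJ)/def2-SVP in the gas phase and every barrier as measured from the separated molecules. The calculation assigns the step a barrier of 15.0 kcal/mol in electronic energy above the separated molecules at ωB97M-V/def2-TZVP//B3LYP-D3(BJ)/def2-SVP in the gas phase.

The separated molecules are one possible start. At the reactant end of the path, the diazo compound and the unsaturated aldehyde form a complex, and that minimum is a starting point of its own. From that minimum the same saddle point carries a barrier of 21.0 kcal/mol in electronic energy above the complex of the two partners at ωB97M-V/def2-TZVP//B3LYP-D3(BJ)/def2-SVP in the gas phase. How far apart do the two zeros lie? Counted from the complex of the two partners the barrier in electronic energy at B3LYP-D3(BJ)/def2-SVP in the gas phase is 8.6 kcal/mol higher than counted from the separated molecules. The depth of the complex is no sharp number here: in a double-zeta basis close partners borrow each other's basis functions, and that lowers both the complex and the transition state by a few kcal/mol against the separated molecules.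

The next question concerns the method. The structures now stay fixed, and the energy alone is evaluated anew. Level after level on the same structures (the saddle point and the minima on both sides, from B3LYP-D3(BJ)/def2-SVP), the barrier in electronic energy above the separated molecules in the gas phase reads 9.9 kcal/mol at B3LYP-D3(BJ)/def2-SVP, 19.1 kcal/mol at B3LYP/6-31G(d), 13.2 kcal/mol at M06-2X/6-311+G(d,p), 16.2 kcal/mol at M06-2X/def2-TZVP and 15.0 kcal/mol at ωB97M-V/def2-TZVP. Three of these values can also be read as a shift against the method of the geometry. Set against B3LYP-D3(BJ)/def2-SVP, B3LYP/6-31G(d)//B3LYP-D3(BJ)/def2-SVP raises the barrier, counted from the separated molecules, by 9.2 kcal/mol; both barriers are in electronic energy in the gas phase. Likewise, set against B3LYP-D3(BJ)/def2-SVP, M06-2X/6-311+G(d,p)//B3LYP-D3(BJ)/def2-SVP raises the barrier, counted from the separated molecules, by 3.3 kcal/mol; both barriers are in electronic energy in the gas phase. In the same way, set against B3LYP-D3(BJ)/def2-SVP, M06-2X/def2-TZVP//B3LYP-D3(BJ)/def2-SVP raises the barrier, counted from the separated molecules, by 6.3 kcal/mol; both barriers are in electronic energy in the gas phase.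

The surrounding medium comes last, with two continuum models for each of two solvents. At B3LYP-D3(BJ)/def2-SVP, in electronic energy, a conductor-like polarizable continuum model of acetonitrile in place of the gas phase moves the barrier, counted from the separated molecules, by 0.5 kcal/mol: the two values count as about the same. Likewise, at B3LYP-D3(BJ)/def2-SVP, in electronic energy, the SMD (solvation model based on density) continuum model of acetonitrile in place of the gas phase moves the barrier, counted from the separated molecules, by 0.8 kcal/mol: the two values count as about the same. For the other solvent, at B3LYP-D3(BJ)/def2-SVP, in electronic energy, a conductor-like polarizable continuum model of toluene in place of the gas phase moves the barrier, counted from the separated molecules, by 0.2 kcal/mol: the two values count as about the same. In the same way, at B3LYP-D3(BJ)/def2-SVP, in electronic energy, the SMD (solvation model based on density) continuum model of toluene in place of the gas phase moves the barrier, counted from the separated molecules, by 0.1 kcal/mol: the two values count as about the same.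

Where does the step lead, once the ring is closed? The step has a reaction energy that comes to -20.3 kcal/mol in electronic energy between the minima at the two ends of the path at ωB97M-V/def2-TZVP//B3LYP-D3(BJ)/def2-SVP in the gas phase. The calculation also reports a reaction energy that comes to -12.2 kcal/mol in electronic energy between the minima at the two ends of the path at B3LYP-D3(BJ)/def2-SVP in the gas phase.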